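`C[C@@:9]12[C@H](C3CCC3)C[C@@H:4]([N:6]=[N:2]1)[N:8]=[N:7]2`

Notes on this one, starting at the two reacting carbons. C9 carries a methyl group, and its ring neighbour is a methine carbon bearing a cyclobutyl group. C4 carries one hydrogen, and its carbon neighbour is a methylene. The step: `C[C@@:9]12[C@H](C3CCC3)C[C@@H:4]([N:6]=[N:2]1)[N:8]=[N:7]2>>C[C:9]1=[N:2][N:6]=[CH:4]C[C@H]1C1CCC1.[N:8]#[N:7]`. The step drawn here, read from left to right, is a retro-Diels-Alder loss of dinitrogen from the bicyclic adduct of an azine and an alkene.

Left side, one molecule: a bicycle with C9 and C4 as bridgeheads, linked by three bridges of two atoms each. One bridge is the nitrogen pair N2 and N6, double-bonded to each other. Another is the pair N7 and N8, also double-bonded. The third is the methine and methylene carbons. C9 holds N2 and N7; C4 holds N6 and N8.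

Right side, two molecules: a six-membered ring built from C9, N2, N6, C4 and those two carbons, plus free dinitrogen made of N7 and N8.

C9-N7 and N8-C4 break. Every new bond on the product side is an extra bond between atoms already joined on the left. C9-N2 rises to a double bond, and so does C4-N6. N6-N2 drops to a single bond. N7-N8 is a triple bond on the right. Stereo marks at C9 and C4 appear on the left side alone.

Each reaction energy is taken between the separate, relaxed molecules of the two sides; the geometries come from B3LYP-D3(BJ)/def2-SVP and stay the same at both levels; the comparison is of electronic energies in the gas phase. From B3LYP/def2-SVP to B3LYP-D3(BJ)/def2-SVP this step's reaction energy goes from -38.0 kcal/mol to -32.6 kcal/mol; the shift is +5.4 kcal/mol. Among the 538 steps counted for this class, the same change of level shifts the reaction energy by +5.4 kcal/mol in the median, by +4.8 kcal/mol to +5.9 kcal/mol in eight of ten; among those counted, this step lies inside that span. Given a further step of the class, its reaction energy at B3LYP/def2-SVP plus 5.4 kcal/mol stands for the one at B3LYP-D3(BJ)/def2-SVP, give or take 0.6 kcal/mol, that span's farthest reach from its median; the margin tells how well the one level can stand in for the other in this class, not how accurate either is. Worked on this step, -38.0 kcal/mol plus 5.4 kcal/mol makes -32.6 kcal/mol: the value at B3LYP-D3(BJ)/def2-SVP, to the tenth.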